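`CC/[N:6]=[CH:9]/[N:2](C)[C:8](C)=O>>CC[N:6](/[CH:9]=[N:2]/C)[C:8](C)=O`

`CC/[N:6]=[C:9](\C(C)C)[N:2](C)[C:8](C)=O>>CC[N:6](/[C:9](C(C)C)=[N:2]/C)[C:8](C)=O`

The two reactions drawn here belong to one class: read from left to right, each is a 1,3-shift of an acyl group between the two nitrogens of an amidine.

One thing separates the two starting amidines: what sits on C9, a hydrogen atom in the hydrogen member and an isopropyl group in the isopropyl member. The rest of the two drawings is identical. Each reactant is an open-chain amidine. C9 is its central carbon, double-bonded to N6, which carries an ethyl group, and single-bonded to N2, which carries a methyl group and an acetyl group. C8 is the carbonyl carbon of that acetyl group. In both reactions the acetyl group changes nitrogen: the C8-N6 bond forms and the C8-N2 bond breaks. The C9-N6 bond drops to a single bond, and the N2-C9 bond rises to a double bond. The varied group is bonded directly to C9, an atom that keeps its three neighbours throughout, and C9 is bonded to both N2 and N6, the nitrogens between which the acetyl group moves. Each product is again an amidine, now with the ethyl and acetyl groups both on N6 and with the methyl group alone on N2, which is double-bonded to C9.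

All barriers here come from one level, B3LYP-D3(BJ)/def2-SVP, in the gas phase; one set of geometries, from B3LYP-D3(BJ)/def2-SVP, serves both kinds of energy, and the harmonic frequencies come from there too; for either member a barrier is the height above the reactant at its lowest located minimum; at 1.0 kcal/mol or less a gap counts as too close to call; zero-point-corrected means that the zero-point energy of the harmonic vibrations is added to the electronic energy.

The hydrogen member comes to a barrier of 40.8 kcal/mol in electronic energy, the isopropyl member to one of 28.5 kcal/mol; the isopropyl member's is the lower by 12.3 kcal/mol.

The barriers in the zero-point-corrected energy are 38.9 kcal/mol for the hydrogen member and 27.1 kcal/mol for the isopropyl member; between the two lies a gap of 11.8 kcal/mol, the isopropyl member being the lower.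

The barriers move by -1.9 kcal/mol for the hydrogen member and by -1.4 kcal/mol for the isopropyl member between electronic energy and the zero-point-corrected energy; the isopropyl member's barrier less the hydrogen member's makes a gap of -12.3 kcal/mol before the change and of -11.8 kcal/mol after, a move of 0.5 kcal/mol.

Across 71 counted pairs of 64 reactions in this class, 1.7 kcal/mol is the median size of a barrier's move and 0.3 kcal/mol that of a gap's; eight of ten gaps move by 0.5 kcal/mol or less; 50 of the pairs have a gap that is called in electronic energy: in the zero-point-corrected energy the order is kept in 50 of these, turned round in none and too close to call in none; this pair is one of those counted.

Should a further pair of this class come up, take the gap in electronic energy as the estimate of the gap in the zero-point-corrected energy, usually to within 0.5 kcal/mol; against a gap's 0.3 kcal/mol, a barrier's own median move is 1.7 kcal/mol: twice as much or more; these numbers are on the change of the kind of energy alone, not on how true the harmonic treatment is.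

This pair's gap moves by 0.5 kcal/mol, within the 0.5 kcal/mol that eight of ten keep; the isopropyl member has the lower barrier in electronic energy and in the zero-point-corrected energy alike: the order holds.

How often such an estimate holds was counted on some computed cases of the class; for further cases it may hold less often.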